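`C1CC1[C:7]#[N+:4][O-:6].COC(=O)[C:9]#[C:1]C(F)(F)F`

Two bonds have to be made in this step, C7-C1 and O6-C9, and no bond is drawn as breaking. The reaction as drawn is `C1CC1[C:7]#[N+:4][O-:6].COC(=O)[C:9]#[C:1]C(F)(F)F>>COC(=O)[c:9]1[o:6][n:4][c:7](C2CC2)[c:1]1C(F)(F)F`. The left-hand reactant, `[O-:6][N+:4]#[C:7]C1CC1`, is a chain of three atoms, C7, N4 and O6. C7 carries a cyclopropyl ring and is triply bonded to N4, N4 bears the formal positive charge, and O6 bears the formal negative charge. The second reactant, `COC(=O)[C:9]#[C:1]C(F)(F)F`, holds the triple bond C1-C9, with the trifluoromethyl group on C1 and the methyl ester group on C9. The new bonds join the two ends of the chain to the two carbons of that triple bond, C7 to C1 and O6 to C9. The product, `COC(=O)[c:9]1[o:6][n:4][c:7](C2CC2)[c:1]1C(F)(F)F`, therefore contains a five-membered ring in which O6 is bonded to both N4 and C9. In that ring the cyclopropyl group stands on C7, the trifluoromethyl group on C1 and the ester group on C9. C7-N4 and C1-C9, both drawn triple on the left, are ring bonds on the right, and N4-O6 is drawn as a single bond on both sides.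

The step drawn here, read from left to right, is a 1,3-dipolar cycloaddition of a nitrile oxide to an alkyne.

The drawings leave open what lies between the two ends of the path. In what comes next, the level is B3LYP-D3(BJ)/def2-SVP in the gas phase, the energies are given in electronic energy and a barrier is counted from the complex of the two partners, unless something else is named. For the bonds, charges are IAO charges and bond orders are Wiberg bond orders in the IAO basis. Along the path the bonds change in one stage.

Where on the path does the transition state lie? The transition state comes at 27% of the stretch of the path in which the bonds change. How high does it stand? The calculation finds a barrier that comes to 12.0 kcal/mol in electronic energy above the complex of the two partners at B3LYP-D3(BJ)/def2-SVP in the gas phase. Beside it stands a barrier that comes to 14.2 kcal/mol in electronic energy above the complex of the two partners at ωB97M-V/def2-TZVP//B3LYP-D3(BJ)/def2-SVP in the gas phase. How far have the two forming bonds come at that point? Early or late is judged here by the bond orders: on average the two forming bonds have come 18% of their way at the transition state (early under 40%, late over 60%), which makes it early; the place on the way, in per cent of the stretch, is a second measure.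

What do C7-C1 and O6-C9 look like on the far side of the barrier? 49% into the stretch of the path in which the bonds change, the electronic energy at B3LYP-D3(BJ)/def2-SVP in the gas phase stands at 5.2 kcal/mol above the complex of the two partners; C7-C1 is 1.94 Å long (bond order 0.59), O6-C9 is 2.10 Å long (0.42). The same pairs of atoms, C7 with C1 and O6 with C9, are the ones to read further along. 97% into that stretch the energy stands at -54.3 kcal/mol; C7-C1 is 1.50 Å long (bond order 1.14), O6-C9 is 1.44 Å long (1.07). The path goes on beyond the point at 97% of that stretch: the energy there is still 23.4 kcal/mol above the minimum at the product end of the path. The calculation gives a reaction energy of -77.7 kcal/mol in electronic energy between the minima at the two ends of the path at B3LYP-D3(BJ)/def2-SVP in the gas phase.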